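`C[Si:2](C)(C)[N:6]1CCC[C:1]1=[O:3]>>C[Si:2](C)(C)[O:3][C:1]1=[N:6]CCC1`

`C[Si:2](C)(C)[N:6]1CC[C@H](CC#N)[C:1]1=[O:3]>>C[Si:2](C)(C)[O:3][C:1]1=[N:6]CC[C@@H]1CC#N`

The two reactions drawn here belong to one class: read from left to right, each is a 1,3-shift of a silyl group from nitrogen to oxygen.

A single substituent separates the two reactants: the ring carbon bonded to C1 bears two hydrogens in the hydrogen member, and one hydrogen and a cyanomethyl group in the cyanomethyl member. Each reactant is a five-membered lactam. C1 is the carbonyl carbon and O3 its oxygen, while the ring nitrogen N6 carries a trimethylsilyl group through Si2. In both reactions Si2-O3 forms and Si2-N6 breaks, so the silicon atom passes from N6 to O3 with its three methyl groups. C1-O3 drops to a single bond and N6-C1 rises to a double bond. The cyanomethyl group is a methylene carbon bearing a cyano group. It stands on a ring carbon that neither gains nor loses a bond, next to C1 and two bonds from both N6 and O3. Each product is a cyclic silyl imidate: the ring keeps its atoms, N6 is doubly bonded to C1, and C1 carries the trimethylsilyloxy group through O3. In the cyanomethyl member the group stays on its ring carbon, next to C1 in the product as well.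

Both levels use one set of geometries, optimised at B3LYP-D3(BJ)/def2-SVP; every barrier below is an electronic energy in the gas phase; the two barriers have the same kind of zero: the reactant at its lowest located minimum; no lower barrier is named where the two lie within 1.0 kcal/mol. At B3LYP-D3(BJ)/def2-SVP one finds a barrier of 27.6 kcal/mol for the hydrogen member and of 28.9 kcal/mol for the cyanomethyl member: the hydrogen member has the lower barrier, by 1.3 kcal/mol. The hydrogen member comes to a barrier of 24.2 kcal/mol at ωB97M-V/def2-TZVP, the cyanomethyl member to one of 25.4 kcal/mol: the two lie 1.2 kcal/mol apart, and the hydrogen member has the lower barrier. The barriers move by -3.4 kcal/mol for the hydrogen member and by -3.5 kcal/mol for the cyanomethyl member between B3LYP-D3(BJ)/def2-SVP and ωB97M-V/def2-TZVP; taken as the cyanomethyl member's barrier less the hydrogen member's, the gap is +1.3 kcal/mol at B3LYP-D3(BJ)/def2-SVP and +1.2 kcal/mol at ωB97M-V/def2-TZVP, a move of 0.1 kcal/mol. For the 244 pairs counted in this class, which 171 reactions make up, a barrier's move has a median size of 2.1 kcal/mol, a gap's move one of 0.4 kcal/mol, and eight of ten gaps move by no more than 0.8 kcal/mol; 162 of the pairs have a gap that is called at B3LYP-D3(BJ)/def2-SVP: at ωB97M-V/def2-TZVP the order is kept in 134 of these, turned round in none and too close to call in 28; the count takes in this pair too. Should a further pair of this class come up, what the gap is at B3LYP-D3(BJ)/def2-SVP serves as the estimate at ωB97M-V/def2-TZVP, and eight of ten stay within 0.8 kcal/mol of that; a barrier by itself moves by 2.1 kcal/mol in the median, at least twice as far as a gap (0.4 kcal/mol); how true either level is lies outside these numbers. The gap of this pair moves by 0.1 kcal/mol, which lies within the 0.8 kcal/mol that covers eight cases of ten; and the order stands: the lower barrier is the hydrogen member's at B3LYP-D3(BJ)/def2-SVP and at ωB97M-V/def2-TZVP.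

How often such an estimate holds was counted on some computed cases of the class; for further cases it may hold less often.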